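The bonds to make in `O=[C:1]=[C:3](Cl)Cl.CC[C:8]#[C:9]CC>>CC[C:8]1=[C:9](CC)[C:3](Cl)(Cl)[C:1]1=O` are C3-C9 and C1-C8. Nothing leaves: every atom of the two starting molecules ends up in the product. C3-C1, drawn double in the ketene, drops to a single bond, while the triple bond C8-C9 ends up as the double bond of the ring. C1 keeps its oxygen, C3 keeps both chlorines, and C8 and C9 each keep an ethyl group. The product `CCC1=C(CC)C(Cl)(Cl)C1=O` is a four-membered ring of carbons holding a carbonyl group, with the two chlorines on the neighbouring ring carbon. The step drawn here, read from left to right, is a [2+2] cycloaddition of a ketene with an alkyne to a cyclobutenone.

Before I plan around a step like this, I want to know what it costs, and that comes down to a few plain questions. How high is the barrier? Counted from where? And what happens to that number when the same structures go through a different method?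

Unless something else is named, an energy here is an electronic energy at ωB97M-V/def2-TZVP on geometries from B3LYP-D3(BJ)/def2-SVP in the gas phase and a barrier is counted from the separated molecules. On that count the calculation gives a barrier of 10.0 kcal/mol in electronic energy above the separated molecules at ωB97M-V/def2-TZVP//B3LYP-D3(BJ)/def2-SVP in the gas phase.

Two separated molecules are one place to start from. The other is the complex of the two partners, the minimum at the reactant end of the path. Counted from that complex, the same saddle point has a barrier of 14.7 kcal/mol in electronic energy above the complex of the two partners at ωB97M-V/def2-TZVP//B3LYP-D3(BJ)/def2-SVP in the gas phase. Turning to the gap between the two zeros, counted from the complex of the two partners the barrier in electronic energy at B3LYP-D3(BJ)/def2-SVP in the gas phase is 7.4 kcal/mol higher than counted from the separated molecules. The depth of the complex is no sharp number here: in a double-zeta basis close partners borrow each other's basis functions, and that lowers both the complex and the transition state by a few kcal/mol against the separated molecules.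

Now leave every structure where it is and change only the method. With the saddle point and the minima on both sides kept as optimised at B3LYP-D3(BJ)/def2-SVP, the barrier in electronic energy above the separated molecules in the gas phase comes to 4.3 kcal/mol at B3LYP-D3(BJ)/def2-SVP, 2.3 kcal/mol at B3LYP-D3(BJ)/6-31G(d), 10.5 kcal/mol at M06-2X/def2-TZVP, 8.1 kcal/mol at ωB97X-D/6-311+G(d,p) and 10.0 kcal/mol at ωB97M-V/def2-TZVP. Each of those figures can also be set against the method that made the geometries. With B3LYP-D3(BJ)/def2-SVP as the reference, B3LYP-D3(BJ)/6-31G(d)//B3LYP-D3(BJ)/def2-SVP gives a barrier, counted from the separated molecules, that is 2.0 kcal/mol lower, in electronic energy in the gas phase. On the same footing, with B3LYP-D3(BJ)/def2-SVP as the reference, M06-2X/def2-TZVP//B3LYP-D3(BJ)/def2-SVP gives a barrier, counted from the separated molecules, that is 6.2 kcal/mol higher, in electronic energy in the gas phase. Likewise, with B3LYP-D3(BJ)/def2-SVP as the reference, ωB97X-D/6-311+G(d,p)//B3LYP-D3(BJ)/def2-SVP gives a barrier, counted from the separated molecules, that is 3.8 kcal/mol higher, in electronic energy in the gas phase.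

That leaves the far end of the path, the ring itself. Where does the step lead? The step has a reaction energy of -53.2 kcal/mol in electronic energy between the minima at the two ends of the path at ωB97M-V/def2-TZVP//B3LYP-D3(BJ)/def2-SVP in the gas phase. The same step has a reaction energy of -53.4 kcal/mol in electronic energy between the minima at the two ends of the path at B3LYP-D3(BJ)/def2-SVP in the gas phase.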